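`C/[N:7]=[N+:5](\C)[N-:8]C(=O)C(F)(F)F.COC[CH:3]=[CH2:2]>>COC[C@H:3]1[N:8](C(=O)C(F)(F)F)[N:5](C)[N:7](C)[CH2:2]1`

`C/[N:7]=[N+:5](\C)[N-:8]C(=O)C(F)(F)F.N#CC[CH:3]=[CH2:2]>>C[N:7]1[N:5](C)[N:8](C(=O)C(F)(F)F)[C@@H:3](CC#N)[CH2:2]1`

Taken from left to right as drawn, the one reaction is a 1,3-dipolar cycloaddition of an azimine to an alkene and so is the other.

The single change between the two structures is the group on C3: a methoxymethyl group in the methoxymethyl member, a cyanomethyl group in the cyanomethyl member. On the left-hand side of each reaction stand two separate molecules. One is the azimine, identical in both members: a chain of three nitrogens, N7, N5 and N8, with N7 carrying a methyl group and double-bonded to N5, N5 carrying a methyl group and the formal positive charge, and N8 carrying a trifluoroacetyl group and the formal negative charge. The other is the alkene, whose double bond joins C2, a methylene end, to C3. On the right-hand side stands one molecule, with a ring of five atoms: N7, N5, N8, C3 and C2. This ring has two bonds that the left-hand side lacks, N7-C2 and N8-C3, and the formal charges on N5 and N8 are gone. N7-N5 drops to a single bond, and C2-C3 drops to a single bond. The varied group sits directly on C3, an atom whose bonds change, on both sides: on an alkene carbon at the left, on a ring carbon bonded to N8 at the right. Its methylene carbon is the atom attached to C3; the ether oxygen of the methoxymethyl group and the cyano carbon of the cyanomethyl group stand one atom further off.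

The level B3LYP-D3(BJ)/def2-SVP and electronic energy are common to the four reaction energies; lower means further towards the negative; at 1.0 kcal/mol or less apart, two reaction energies are too close to call; the structures of reactants and products were optimised once, in the gas phase, and both media use them; one definition serves both members: right-hand side less left-hand side, taken between the separate, relaxed molecules of the two sides.

In the gas phase the methoxymethyl member shows a reaction energy of -51.5 kcal/mol, the cyanomethyl member one of -47.3 kcal/mol, so that the methoxymethyl member lies 4.2 kcal/mol lower.

The methoxymethyl member's reaction energy in a conductor-like polarizable continuum model of acetonitrile amounts to -43.7 kcal/mol, the cyanomethyl member's to -39.8 kcal/mol; the methoxymethyl member's reaction energy is the lower of the two, by 3.9 kcal/mol.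

The cyanomethyl member's reaction energy less the methoxymethyl member's equals the energy of an exchange on paper, in which the cyanomethyl member's reaction runs forwards and the methoxymethyl member's backwards.

As the medium changes, the methoxymethyl member's reaction energy shifts by +7.8 kcal/mol, the cyanomethyl member's by +7.5 kcal/mol: the difference goes from +4.2 kcal/mol to +3.9 kcal/mol, a change of 0.3 kcal/mol.

In this class, where 289 pairs of 214 reactions are counted, a reaction energy shifts by 6.1 kcal/mol in the median, a difference by 1.0 kcal/mol (sizes only); eight in ten differences change by 1.7 kcal/mol at most; 224 pairs can be ranked in the gas phase, and in the conductor-like model of acetonitrile the ranking is unchanged in 193, reversed in 1 and lost, as too close, in 30; this pair is part of that count.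

For one more pair from the class, no correction is applied: the difference in the gas phase is taken over in the conductor-like model of acetonitrile, and eight times out of ten that misses by 1.7 kcal/mol or less; the lower member stays the lower in 193 of 224 pairs that can be ranked; one reaction energy alone shifts by 6.1 kcal/mol in the median, at least double the 1.0 kcal/mol of a difference; agreement between the two settings is counted; the accuracy of the continuum model is a separate matter.

This pair's own difference changes by 0.3 kcal/mol between the two settings, within the rule's 1.7 kcal/mol; the ranking is the same both times: the methoxymethyl member lies lower in the gas phase and in the conductor-like model of acetonitrile.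

How often such an estimate holds was counted on some computed cases of the class; for further cases it may hold less often.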